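`CC(=O)/[CH:3]=[N+:5](/C)[O-:6].C1CC1[C:7]#[CH:2]>>CC(=O)[C@@H:3]1[N:5](C)[O:6][C:7](C2CC2)=[CH:2]1`

`C/[CH:3]=[N+:5](/C)[O-:6].C1CC1[C:7]#[CH:2]>>C[C@H:3]1[N:5](C)[O:6][C:7](C2CC2)=[CH:2]1`

The two reactions shown share their class: either one, taken from left to right as drawn, is a 1,3-dipolar cycloaddition of a nitrone to an alkyne.

The acetyl member has an acetyl group on C3 where the methyl member has a methyl group, and that is the one change between the two drawings. On the left-hand side of each reaction stand two separate molecules. One is a nitrone, in which C3 is doubly bonded to N5, N5 bears a methyl group and a positive formal charge, and O6 bears a negative formal charge. The other is an alkyne, in which the terminal carbon C2 is triply bonded to C7, and C7 bears a cyclopropyl ring. On the right-hand side stands one molecule, with a five-membered ring running C3, N5, O6, C7, C2. Two bonds are new there: C3-C2 forms and O6-C7 forms. C3-N5 drops to a single bond, C2-C7 is a double bond on the right-hand side, and the formal charges on N5 and O6 are gone. The changed group stands on C3 on both sides, on an atom whose bonds change. On the left-hand side it is attached to the doubly bonded carbon of the nitrone, and on the right-hand side to a ring carbon bonded to N5 and C2.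

Gas phase and electronic energy are common to the four reaction energies; one definition serves both members: right-hand side less left-hand side, taken between the separate, relaxed molecules of the two sides; the structures of reactants and products were optimised once, at B3LYP-D3(BJ)/def2-SVP, and both levels use them; which member has the lower, that is the more negative, reaction energy is said only for differences above 1.0 kcal/mol.

At M06-2X/def2-TZVP the reaction energy of the acetyl member is -48.3 kcal/mol and that of the methyl member -46.6 kcal/mol; the two differ by 1.7 kcal/mol, with the acetyl member the lower.

For the reaction energy at ωB97M-V/def2-TZVP the calculation returns -51.5 kcal/mol for the acetyl member and -49.7 kcal/mol for the methyl member: the acetyl member is lower in reaction energy by 1.8 kcal/mol.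

Subtracting the acetyl member's reaction energy from the methyl member's gives the energy of a formal exchange: the methyl member's reaction forwards, the acetyl member's backwards.

The shifts from M06-2X/def2-TZVP to ωB97M-V/def2-TZVP are -3.2 kcal/mol (the acetyl member) and -3.1 kcal/mol (the methyl member); the difference was +1.7 kcal/mol and becomes +1.8 kcal/mol: a change of 0.1 kcal/mol.

From 451 reactions of this class 474 pairs were formed and counted: a pair's difference changes by a median of 0.3 kcal/mol, against 2.8 kcal/mol for a reaction energy alone, both as sizes; in eight pairs out of ten the change is 0.6 kcal/mol or less; 319 pairs can be ranked at M06-2X/def2-TZVP, and at ωB97M-V/def2-TZVP the ranking is unchanged in 298, reversed in none and lost, as too close, in 21; the pairs counted for the class include this pair.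

If a pair is a new one of this class, take the difference as it stands at M06-2X/def2-TZVP and use that value at ωB97M-V/def2-TZVP: eight pairs out of ten stay within 0.6 kcal/mol; the lower member stays the lower in 298 of 319 pairs that can be ranked; single reaction energies are shifted at least twice as much, 2.8 kcal/mol against 0.3 kcal/mol in the median; agreement between the two settings is counted; the accuracy of either level is a separate matter.

This pair: a change of 0.1 kcal/mol in the difference, within the 0.6 kcal/mol that covers eight pairs in ten; the acetyl member stays the lower member, at M06-2X/def2-TZVP and at ωB97M-V/def2-TZVP.

How often such an estimate holds was counted on some computed cases of the class; for further cases it may hold less often.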